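A: Look at the two reactants as drawn: the 2-chlorophenyl member `C[C@H:4]1[C:6](=O)[CH:9]=[C:2]1c1ccccc1Cl` and the pentafluorophenyl member `C[C@@H]1C(=O)C=C1c1c(F)c(F)c(F)c(F)c1F`. Each is a four-membered ring holding a carbonyl group and one carbon-carbon double bond.

B: Which groups sit on the reacting atoms?

A: C4 carries the methyl group, C6 carries the carbonyl oxygen, and the aryl ring sits on C2, which is joined to C4 and doubly bonded to C9.

B: And the reaction as drawn?

A: For the 2-chlorophenyl member it is `C[C@H:4]1[C:6](=O)[CH:9]=[C:2]1c1ccccc1Cl>>C/[CH:4]=[C:2](/c1ccccc1Cl)[CH:9]=[C:6]=O`. C6-C4 breaks and the ring opens. C9-C2 drops to a single bond, C2-C4 rises to a double bond, and C6-C9 rises to a double bond. The chain ends in a ketene.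

B: The one change then stands on C2, next to C4, an end of the bond that breaks. What would one expect from it?

A: The forecaster reasoned that C2 was the beta carbon of a cyclic enone, and that an electron-rich aryl there would stabilise the closed ring. It reasoned that a pentafluorophenyl ring would offer no such stabilisation, and that its reactant would sit higher in a relative sense. The forecaster expected that old conjugation to be dismantled at the transition state. It argued that the ketene fragment would accept electrons, and that an electron-poor aryl on C2 should sit there at least as comfortably as an electron-rich one. The forecaster concluded that the pentafluorophenyl member would have the lower barrier, and it guessed a size for the gap.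

B: Barriers are counted from the reactant at its lowest located minimum; unless something else is named they are given in electronic energy, in the gas phase, at ωB97M-V/def2-TZVP//B3LYP-D3(BJ)/def2-SVP. The blind forecast that the pentafluorophenyl member would have the lower barrier does not hold: the barrier in electronic energy above the reactant at its lowest located minimum at ωB97M-V/def2-TZVP//B3LYP-D3(BJ)/def2-SVP in the gas phase for the pentafluorophenyl member, 33.7 kcal/mol, is higher than that for the 2-chlorophenyl member, 32.4 kcal/mol. On the size, the blind forecast of 1.5 kcal/mol for the gap by which the pentafluorophenyl member would lie below the other, both barriers taken in electronic energy above the reactant at its lowest located minimum at ωB97M-V/def2-TZVP//B3LYP-D3(BJ)/def2-SVP in the gas phase, came out 2.8 kcal/mol too large.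

A: Set side by side, the barrier in electronic energy above the reactant at its lowest located minimum at ωB97M-V/def2-TZVP//B3LYP-D3(BJ)/def2-SVP in the gas phase of the 2-chlorophenyl member lies 1.3 kcal/mol below that of the pentafluorophenyl member.

B: Now the transition states, and C6-C4, the bond that breaks.

A: Bond orders are Wiberg bond orders in the IAO basis, at B3LYP-D3(BJ)/def2-SVP. For that bond, the two members are about the same in the C6-C4 distance and the share of its change in bond order that C6-C4 has made, all at the transition state.

B: And the product side of the path?

A: There, the reaction energy in electronic energy between the separate, relaxed molecules of the two sides at ωB97M-V/def2-TZVP//B3LYP-D3(BJ)/def2-SVP in the gas phase for the pentafluorophenyl member, 1.3 kcal/mol, and that for the 2-chlorophenyl member, 1.1 kcal/mol, are about the same.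

B: What do the barriers look like with the energies taken where the geometries were optimised?

A: The barrier in electronic energy above the reactant at its lowest located minimum at B3LYP-D3(BJ)/def2-SVP in the gas phase for the 2-chlorophenyl member, 29.5 kcal/mol, is lower than that for the pentafluorophenyl member, 30.7 kcal/mol.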